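`CCC(=O)[N:1]=[S@@:6](c1ccccc1)[CH2:8][CH3:9]`

Which groups meet at the reacting atoms of this step, and which bonds change between its two sides?

Let us take it from the drawing. Sulfur S6 has three partners on the left of the arrow: a phenyl ring, an ethyl group bonded through its methylene carbon C8, and nitrogen N1, doubly bonded to S6, which carries a propanoyl group on its other side. With labels on the reacting atoms, the reaction is `CCC(=O)[N:1]=[S@@:6](c1ccccc1)[CH2:8][CH3:9]>>CCC(=O)[NH:1][S:6]c1ccccc1.[CH2:8]=[CH2:9]`.

As drawn, from left to right, this step is a syn elimination of a sulfilimine over five centres, the nitrogen taking the beta hydrogen, giving an alkene and a sulfenamide.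

The left side is one molecule, the sulfilimine, and S6 is drawn there as a stereocentre. The right side holds two molecules. One is the sulfenamide, in which N1 bears the propanoyl group, S6 and the former H9, while S6 bears the phenyl ring. The other is ethene, built from C8 and C9, with two hydrogens on each carbon. C9 is the methyl carbon of the ethyl group, and it holds H9 in the reactant. H9 passes from C9 to N1: the bond H9-N1 forms and the bond H9-C9 breaks. The bond C8-S6 breaks as well, and C9-C8 rises to a double bond. The link between nitrogen and sulfur is drawn double on the left and single on the right. N1 has two bonded neighbours in the reactant and three in the product; S6 has three in the reactant and two in the product.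

Electronic energies in the gas phase are used throughout; both levels are run on one set of geometries, from B3LYP-D3(BJ)/def2-SVP; reaction energies are differences between the separate, relaxed molecules of the two sides.

For this step the calculation gives a reaction energy of -3.2 kcal/mol at B3LYP-D3(BJ)/def2-SVP and of -0.5 kcal/mol at B3LYP-D3(BJ)/def2-TZVP: the reaction energy shifts by +2.7 kcal/mol.

Within the class, over 39 counted steps, the same change of level shifts the reaction energy by +3.2 kcal/mol in the median, by +2.1 kcal/mol to +4.9 kcal/mol in eight of ten; this step, one of those counted, lies inside that span.

As to a further step of the class, add 3.2 kcal/mol to the value at B3LYP-D3(BJ)/def2-SVP, and the result estimates its reaction energy at B3LYP-D3(BJ)/def2-TZVP, with a margin of 1.7 kcal/mol, as far as that span reaches from the median; the margin is on the shift between the two levels alone, not on how accurate either level is.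

This step by the rule: -3.2 kcal/mol plus 3.2 kcal/mol comes to 0.0 kcal/mol; at B3LYP-D3(BJ)/def2-TZVP the calculation gives -0.5 kcal/mol, a gap of 0.5 kcal/mol, inside the margin.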